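`C/[C:2]([CH3:3])=[CH:9]/[CH:4]=[N:1]/c1cccc(C(F)F)c1`

A: Start with what is drawn. N1 carries an aryl ring with a difluoromethyl group at the meta position, and N1 is joined by a double bond to the imine carbon C4. C9 links C4 to C2, and C2 bears two methyl groups. C3 is one of those methyl carbons, and H3 sits on it. The step as drawn is `C/[C:2]([CH3:3])=[CH:9]/[CH:4]=[N:1]/c1cccc(C(F)F)c1>>C[C:2](=[CH2:3])/[CH:9]=[CH:4]\[NH:1]c1cccc(C(F)F)c1`.

B: What kind of step is that?

A: As drawn, from left to right, this step is a [1,5] sigmatropic shift of hydrogen from a methyl group, cis to the imine carbon and facing the lone pair of nitrogen, to the nitrogen of a 1-azadiene, giving a dienamine.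

B: Which bonds change?

A: H3-C3 breaks and H3-N1 forms. C3-C2 and C9-C4 each rise to a double bond, while C2-C9 and C4-N1 each drop to a single bond.

B: What would one expect from the structures alone?

A: The forecaster reasoned that the barrier would depend mainly on stretching a strong carbon-hydrogen bond in a rigid cyclic arrangement. It thought the strong new bond to nitrogen should ease this a little. The forecaster argued that the difluoromethyl group should lower the basicity of N1 and raise the barrier slightly. The forecaster concluded that the costs would outweigh the help.

B: And the energy of the product?

A: The forecaster assumed that an imine would lie below its enamine tautomer. It reasoned that full conjugation in the product should largely compensate. The forecaster judged that a terminal methylene would cost energy against a trisubstituted alkene. It concluded that the step would be uphill.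

B: So how high is the barrier?

A: Here the level is ωB97M-V/def2-TZVP//B3LYP-D3(BJ)/def2-SVP in the gas phase, energies are told in electronic energy and a barrier is measured from the reactant at its lowest located minimum, save where something else is named. The calculation arrives at a barrier that comes to 29.0 kcal/mol in electronic energy above the reactant at its lowest located minimum at ωB97M-V/def2-TZVP//B3LYP-D3(BJ)/def2-SVP in the gas phase. The blind forecast of 32.0 kcal/mol for the barrier in electronic energy above the reactant at its lowest located minimum at ωB97M-V/def2-TZVP//B3LYP-D3(BJ)/def2-SVP in the gas phase turned out 3.0 kcal/mol too high.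

B: What happens with zero-point energy?

A: That brings a barrier that comes to 26.2 kcal/mol in electronic energy with zero-point energy above the reactant at its lowest located minimum at ωB97M-V/def2-TZVP//B3LYP-D3(BJ)/def2-SVP in the gas phase.

B: Enthalpy next?

A: Enthalpy gives a barrier that comes to 25.7 kcal/mol in enthalpy above the reactant at its lowest located minimum at ωB97M-V/def2-TZVP//B3LYP-D3(BJ)/def2-SVP in the gas phase.

B: And what exactly is the free energy of activation?

A: It is the height of the saddle point that enters the rate constant of the step. The harmonic treatment yields a barrier that comes to 26.3 kcal/mol in free energy (harmonic, 1 atm) above the reactant at its lowest located minimum at ωB97M-V/def2-TZVP//B3LYP-D3(BJ)/def2-SVP in the gas phase. Grimme's treatment of the low modes yields a barrier that comes to 26.5 kcal/mol in free energy (low modes after Grimme, 1 atm) above the reactant at its lowest located minimum at ωB97M-V/def2-TZVP//B3LYP-D3(BJ)/def2-SVP in the gas phase.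

B: Does the standard state matter?

A: The harmonic treatment now has a barrier that comes to 26.3 kcal/mol in free energy (harmonic, 1 M) above the reactant at its lowest located minimum at ωB97M-V/def2-TZVP//B3LYP-D3(BJ)/def2-SVP in the gas phase. Its counterpart is a barrier that comes to 26.5 kcal/mol in free energy (low modes after Grimme, 1 M) above the reactant at its lowest located minimum at ωB97M-V/def2-TZVP//B3LYP-D3(BJ)/def2-SVP in the gas phase.

B: Now keep the geometries and vary the method.

A: Level after level on the same structures (the saddle point and the minima on both sides, from B3LYP-D3(BJ)/def2-SVP), the barrier in electronic energy above the reactant at its lowest located minimum in the gas phase reads 25.5 kcal/mol at B3LYP-D3(BJ)/def2-SVP, 28.6 kcal/mol at M06-2X/def2-TZVP, 24.4 kcal/mol at PBE0-D3(BJ)/def2-TZVP, 26.9 kcal/mol at ωB97X-D/def2-SVP and 29.0 kcal/mol at ωB97M-V/def2-TZVP.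

B: How does each stand against the level of the geometries?

A: Going from B3LYP-D3(BJ)/def2-SVP to M06-2X/def2-TZVP//B3LYP-D3(BJ)/def2-SVP, in electronic energy in the gas phase, raises the barrier, counted from the reactant at its lowest located minimum, by 3.1 kcal/mol. Next, going from B3LYP-D3(BJ)/def2-SVP to ωB97X-D/def2-SVP//B3LYP-D3(BJ)/def2-SVP, in electronic energy in the gas phase, raises the barrier, counted from the reactant at its lowest located minimum, by 1.4 kcal/mol. Finally, going from B3LYP-D3(BJ)/def2-SVP to PBE0-D3(BJ)/def2-TZVP//B3LYP-D3(BJ)/def2-SVP, in electronic energy in the gas phase, lowers the barrier, counted from the reactant at its lowest located minimum, by 1.1 kcal/mol.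

B: Where does the step lead?

A: The path closes with a 1.4 kcal/mol reaction energy in electronic energy between the minima at the two ends of the path at B3LYP-D3(BJ)/def2-SVP in the gas phase. It also carries a 2.5 kcal/mol reaction energy in electronic energy between the minima at the two ends of the path at ωB97M-V/def2-TZVP//B3LYP-D3(BJ)/def2-SVP in the gas phase. The step has a 3.9 kcal/mol reaction energy in electronic energy between the reactant and the product, each at its lowest located minimum at ωB97M-V/def2-TZVP//B3LYP-D3(BJ)/def2-SVP in the gas phase. The blind forecast of 4.0 kcal/mol for the reaction energy in electronic energy between the reactant and the product, each at its lowest located minimum at ωB97M-V/def2-TZVP//B3LYP-D3(BJ)/def2-SVP in the gas phase turned out 0.1 kcal/mol too high, which counts as a hit.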